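How far along its path does the saddle point of this step lie, and does the step go with its class?

Let us begin with the groups on the reacting atoms, and with the reaction as drawn: `C[C:9](C)=[S+:5][O-:1].C[C:8]#[C:3]c1cccc(Cl)c1>>C[C:9]1(C)[S:5][O:1][C:8](C)=[C:3]1c1cccc(Cl)c1`.

On the left stands `C[C:9](C)=[S+:5][O-:1]`. Its carbon C9 carries two methyl groups and is joined by a double bond to S5, and S5 carries O1. S5 has a formal plus charge and O1 a formal minus charge. Beside it stands `C[C:8]#[C:3]c1cccc(Cl)c1`, with a triple bond between C8 and C3. C8 carries a methyl group. C3 carries a benzene ring, and that ring has a chlorine atom at the meta position counted from C3. So the two ends of the triple bond bear different groups, and neither end bears a hydrogen. On the right stands the product, `C[C:9]1(C)[S:5][O:1][C:8](C)=[C:3]1c1cccc(Cl)c1`.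

As drawn, from left to right, this step is a 1,3-dipolar cycloaddition of a sulfine (a thiocarbonyl oxide) to an alkyne.

Now let us follow the atoms from left to right. Two bonds form: C9-C3 and O1-C8. The carbon with the two methyl groups is thus joined to the carbon with the aryl ring, and the oxygen is joined to the carbon with the methyl group. C9-S5 drops to a single bond. C3-C8 is a triple bond on the left and a double bond on the right. S5-O1 is drawn as a single bond on both sides.

Look at each atom in the product. C9 has four single bonds: to its two methyl groups, to S5 and to C3. C3 has its aryl ring, C9 and C8 as neighbours. C8 has its methyl group, C3 and O1. S5 is bonded to C9 and O1, and O1 to S5 and C8, and neither of these two atoms has a formal charge any more. C9, S5, O1, C8 and C3 are all members of the ring of the product, and the double bond between C3 and C8 lies in that ring.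

At the saddle point, the reacting atoms form a ring of five atoms.

A bond's progress is the share made of its change in Wiberg bond order from end to end of the path; the energies, electronic, in the gas phase, at B3LYP-D3(BJ)/def2-SVP, count from the complex of the two partners. The step has a barrier of 24.1 kcal/mol and a reaction energy of -44.2 kcal/mol. The saddle point in numbers: C9-C3 2.39 Å (bond order 0.27) and O1-C8 1.98 Å (bond order 0.37). The 405 steps of its class, computed alike, have a median of 30% for how far the two forming bonds have come at the saddle point, and eight of ten lie between 28% and 31%; here it is 31% on the mean: this step lies at the upper edge of that span, within a point of its end. Cut in two at their median reaction energy, -57.5 kcal/mol, these steps stand so: the more downhill half has its saddle points at a median of 29%, the other half at 30%: within a point of each other: in this class the two halves do not part; this step is of the less downhill half. Three classes computed alike, in the order of their median reaction energies, each with that median and with the median of how far the bonds have come at its saddle points: this step's own class, 405 steps: -57.5 kcal/mol, 30%; 415 steps of the kind a 1,3-dipolar cycloaddition of a nitrone to an alkene: -20.9 kcal/mol, 39%; 284 steps of the kind a four-electron ring opening of a 1-azetine: -6.2 kcal/mol, 46%. Eight of ten or more of the steps of this step's class keep within 2 points of its median; allow for as much on a next step of the class. The def2-SVP basis is too small for the bonds of oxidised sulfur. On the same geometries the more reliable ωB97M-V/def2-TZVP gives this step a barrier of 30.2 kcal/mol and a reaction energy of -39.3 kcal/mol. At ωB97M-V/def2-TZVP the median reaction energy for this step's class would be about -50 kcal/mol in place of -57.5 kcal/mol.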